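`CCC/[C:7](C)=[S+:3]/[O-:4].N#CC[C:8]#[CH:6]`

The ring to watch has five atoms: C7, S3 and O4 from the sulfine `CCC/[C:7](C)=[S+:3]/[O-:4]`, C6 and C8 from the alkyne `N#CC[C:8]#[CH:6]`. Keep the substituents straight. C7 carries a methyl and a propyl group, C8 carries the cyanomethyl group, and C6 carries only hydrogen. The chain of C7, S3 and O4 has two ends, and each end has to pick up one alkyne carbon. There are two ways to pair them, and that is the whole fork.

Pair C7 with C6 and O4 with C8, and the substituted alkyne carbon lands on oxygen: `CCC/[C:7](C)=[S+:3]/[O-:4].N#CC[C:8]#[CH:6]>>CCC[C@@:7]1(C)[S:3][O:4][C:8](CC#N)=[CH:6]1`, the substituted carbon at oxygen path. The substituted carbon at oxygen path: this sulfine has two forms, and this step starts from the one with the larger group on carbon across from the oxygen; its barrier and reaction energy count from that form alone.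

Swap the pairing, C7 with C8 and O4 with C6, and the substituted alkyne carbon lands on carbon: `CCC/[C:7](C)=[S+:3]/[O-:4].N#CC[C:8]#[CH:6]>>CCC[C@:7]1(C)[S:3][O:4][CH:6]=[C:8]1CC#N`, the substituted carbon at carbon path. The substituted carbon at carbon path: this sulfine has two forms, and this step starts from the one with the larger group on carbon across from the oxygen; its barrier and reaction energy count from that form alone.

The products to keep in view are `CCC[C@]1(C)C=C(CC#N)OS1` and `CCC[C@]1(C)SOC=C1CC#N`. Each is a five-membered ring with sulfur and oxygen side by side. For later reference, by bond order is meant the Wiberg bond order in the IAO basis, by charge the IAO charge, at B3LYP-D3(BJ)/def2-SVP.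

Common to both paths: C7-S3 drops to a single bond, and the triple bond of the alkyne ends up as the double bond of the ring. The difference lies in where the cyanomethyl group sits relative to the new bonds. Open questions for these notes: what lengths do the new bonds have at each saddle point, how high is each barrier, and what do the charges look like there?

Lengths come first. On the pairing of C7 with C6, the optimised structure has C7-C6 at 2.19 Å and O4-C8 at 2.17 Å at the transition state of the substituted carbon at oxygen path. The rival saddle point comes with C7-C8 at 2.34 Å and O4-C6 at 2.03 Å at the transition state of the substituted carbon at carbon path. How far have the two new bonds of that second structure come? At the transition state of the substituted carbon at carbon path, O4-C6 and C7-C8 are about equally far along. And where do the saddle points stand on the way from the sulfine and the alkyne to the ring? The transition state is early in both paths.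

Now the energies. For everything below, the setting, unless another is named: electronic energy, ωB97M-V/def2-TZVP//B3LYP-D3(BJ)/def2-SVP, the gas phase, with a barrier measured from the separated molecules. How high is each barrier? In the calculation, going from the substituted carbon at oxygen path to the substituted carbon at carbon path raises the barrier in electronic energy above the separated molecules at ωB97M-V/def2-TZVP//B3LYP-D3(BJ)/def2-SVP in the gas phase by 3.1 kcal/mol, from 21.4 kcal/mol to 24.5 kcal/mol. The substituted carbon at oxygen path is favoured over the substituted carbon at carbon path, of the paths computed.

Two further comparisons belong beside that one. The energies from the geometry optimisation give their own pair: the barrier in electronic energy above the separated molecules at B3LYP-D3(BJ)/def2-SVP in the gas phase on the substituted carbon at oxygen path, 11.6 kcal/mol, is lower than that on the substituted carbon at carbon path, 14.4 kcal/mol. For the two rings as products, the reaction energy in electronic energy between the separate, relaxed molecules of the two sides at ωB97M-V/def2-TZVP//B3LYP-D3(BJ)/def2-SVP in the gas phase on the substituted carbon at oxygen path, -52.5 kcal/mol, is lower than that on the substituted carbon at carbon path, -49.8 kcal/mol.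

Next, the two saddle points side by side, atom by atom. Start at C7, the carbon that takes a new bond on either path: the charge on C7 at the transition state of the substituted carbon at oxygen path, -0.08 e, and that at the transition state of the substituted carbon at carbon path, -0.09 e, are about the same. Then the alkyne carbons, with the one bonding to C7 named first in each pair. The calculation has C6 with a charge of -0.25 e at the transition state of the substituted carbon at oxygen path and C8 with a charge of 0.05 e. The other pairing has C8 with a charge of -0.12 e at the transition state of the substituted carbon at carbon path and C6 with a charge of -0.10 e. Then the oxygen end of the chain: the charge on O4 at the transition state of the substituted carbon at oxygen path, -0.72 e, is more negative than that at the transition state of the substituted carbon at carbon path, -0.68 e.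

Does the charge on O4 at the transition state go along with the barrier here?

In this pair the lower barrier in electronic energy above the separated molecules at ωB97M-V/def2-TZVP//B3LYP-D3(BJ)/def2-SVP in the gas phase goes with the more negative charge on O4 at the transition state.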